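The forecaster had the structures of the two partners, the bonds that change, the level, the medium and the question put to it, and it had no number from the calculation. The reaction as drawn is `C[c:9]1[n:7][n:1][cH:10][n:8][n:3]1.CO/[CH:4]=[CH:5]/C=O>>CO[C@H:4]1[C@@:9]2(C)[N:7]=[N:1][C@H:10]([N:8]=[N:3]2)[C@@H:5]1C=O`. The step drawn here, read from left to right, is a Diels-Alder reaction of an azine with an alkene. Partner A is `C[c:9]1[n:7][n:1][cH:10][n:8][n:3]1`, which bears N1, N3, N7, N8, C9 and C10, and partner B is `CO/[CH:4]=[CH:5]/C=O`, which bears C4 and C5.

The drawing alone supplies the following. The six-membered ring of partner A holds four nitrogen atoms and two carbon atoms. C9 carries the methyl group and C10 carries a hydrogen. Partner B is an alkene in which C4 carries the methoxy group and C5 carries the aldehyde group. Two bonds form, C9-C4 and C10-C5, and C4-C5 drops to a single bond. In the product, N7-N1 and N3-N8 are drawn as double bonds.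

The forecaster reasoned that the nitrogen-rich ring would act as the acceptor and that the methoxy-bearing alkene would act as the donor. It reasoned that the methoxy group would push electron density onto C5, which would make C5 the nucleophilic end of the alkene. The forecaster expected the aldehyde on C5 to pull the other way, and it thought this would flatten the donor ability of the alkene. The forecaster judged C10 the more electrophilic and more open ring carbon, and it thought the methyl group on C9 would block approach. C5 should therefore reach toward C10. The forecaster expected C10-C5 to be close to a normal partially formed bond, and it expected C9-C4 to be much longer. The forecaster reasoned that the barrier would include the small cost of leaving the complex of the two partners. It also counted the opposing substituents and the methyl group on C9 toward that barrier. The forecaster pictured one bond fairly advanced and the other barely begun, and it concluded that the transition state would be central.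

The calculation locates a saddle point with a single imaginary frequency of 501i cm-1. At the methyl-bearing carbon, the optimised structure has C9-C4 measuring 2.24 Å at the transition state. The forecast of 2.75 Å for C9-C4 is 0.51 Å longer than the calculated value. For the bond at the hydrogen-bearing carbon, the same geometry shows C10-C5 measuring 1.94 Å. The forecast of 2.15 Å for C10-C5 is 0.21 Å longer than the calculated value. The product side of the path has C9-C4 measuring 1.59 Å at the product end of the path and C10-C5 measuring 1.56 Å.

The electronic picture of the same structure comes next, and charges are IAO charges and bond orders are Wiberg bond orders in the IAO basis, at B3LYP-D3(BJ)/def2-SVP. Within the ring, the two nitrogen-nitrogen bonds show a bond order of 1.62 for N3-N8 at the transition state and a bond order of 1.61 for N7-N1, and the alkene bond shows a bond order of 1.29 for C4-C5. How far have the forming bonds come at the saddle point? The bond order of C10-C5 at the transition state, 0.50, is larger than that of C9-C4, 0.30. C9-C4 stands at 34% of its change in bond order at the transition state, and C10-C5 stands at 54% of its change in bond order. On average the two forming bonds stand at 44% of their change in bond order, alongside a synchronicity of 0.78 at the transition state. The blind forecast that the transition state would be central holds: this is a central transition state. Along the path the bonds change in one stage.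

Charge has moved between the partners at this point: partner B has given up 0.17 e of charge at the transition state, and partner A has taken up 0.17 e of charge at the transition state. Among the frontier orbitals of the partners, the gap from the HOMO of partner B to the LUMO of partner A at B3LYP-D3(BJ)/def2-SVP, 3.7 eV, is smaller than the gap from the HOMO of partner A to the LUMO of partner B at B3LYP-D3(BJ)/def2-SVP, 5.3 eV.

The energies remain, and what follows is enthalpy at ωB97X-D/def2-TZVP on geometries from B3LYP-D3(BJ)/def2-SVP in the gas phase, with each barrier counted from the complex of the two partners, wherever nothing else is named. Reshaping the partners carries a cost of its own: the electronic distortion energy of partner A at B3LYP-D3(BJ)/def2-SVP in the gas phase, 24.6 kcal/mol, is larger than that of partner B, 14.7 kcal/mol. Set against that cost stands an electronic interaction energy of -23.6 kcal/mol between the two distorted partners at the transition state at B3LYP-D3(BJ)/def2-SVP in the gas phase. The step as a whole has a reaction energy that comes to 0.4 kcal/mol in enthalpy between the minima at the two ends of the path at ωB97X-D/def2-TZVP//B3LYP-D3(BJ)/def2-SVP in the gas phase. Counted from the separated molecules, the climb comes out as a 15.8 kcal/mol barrier in electronic energy above the separated molecules at B3LYP-D3(BJ)/def2-SVP in the gas phase. Counted from the complex, the climb comes out as a 28.4 kcal/mol barrier in enthalpy above the complex of the two partners at ωB97X-D/def2-TZVP//B3LYP-D3(BJ)/def2-SVP in the gas phase. The blind forecast of 21.0 kcal/mol for the barrier in enthalpy above the complex of the two partners at ωB97X-D/def2-TZVP//B3LYP-D3(BJ)/def2-SVP in the gas phase lies 7.4 kcal/mol under the calculated value. On the same geometries the more reliable ωB97M-V/def2-TZVP puts this step's reaction energy about 5 kcal/mol lower than ωB97X-D/def2-TZVP does, which would make it about -5 kcal/mol in enthalpy. In enthalpy the step is therefore downhill, not uphill.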